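Which bonds have to be made and broken between the labelled atoms in `Br[C:5]#[N+:4][O-:1].COC(=O)[C:9](SC)=[CH2:6]>>COC(=O)[C@@:9]1(SC)[O:1][N:4]=[C:5](Br)[CH2:6]1`, and what sits at each reacting atom? The step drawn here, read from left to right, is a 1,3-dipolar cycloaddition of a nitrile oxide to an alkene. Two bonds have to be made: C5-C6 and O1-C9. No bond is lost outright: C5-N4 drops from a triple to a double bond, and C6-C9 drops to a single bond. The nitrile oxide is a chain of four heavy atoms: bromine, C5, N4 and O1. C5 carries the bromine and is triple-bonded to N4. N4 carries a formal positive charge, and O1, its other neighbour, carries a formal negative charge, so the molecule as a whole is neutral. The alkene has its double bond between C6 and C9. C6 is a methylene end with two hydrogens and no other substituent. C9 has no hydrogen and carries two groups: a methylthio group bound through sulfur and a methyl ester group bound through its carbonyl carbon. As drawn, the carbon end of the nitrile oxide, C5, joins the methylene end C6, and its oxygen end, O1, joins the disubstituted carbon C9. At the saddle point the reacting atoms form a ring of five atoms, and the ester carbonyl group is s-trans to the reacting C6-C9 double bond. New in the product is a five-membered ring of O1, N4, C5, C6 and C9, and the formal charges are gone. C5 now bears bromine, N4 and C6, while O1 links N4 to C9. C9 is a stereocentre, drawn as a single configuration, with O1, C6, the methylthio group and the ester group around it. Gas phase, electronic energies, barriers from the complex of the two partners; the geometries come from B3LYP-D3(BJ)/def2-SVP. From the separated molecules this step's barrier at B3LYP-D3(BJ)/def2-SVP reads -0.8 kcal/mol: the minus sign means that the saddle point lies below them; they first bind to a complex 8.1 kcal/mol below them, and from that complex the barriers here are counted. Keep basis-set superposition in mind: with a double-zeta basis, partners that sit close use each other's basis functions, so the complex and the saddle point both come out a few kcal/mol too low relative to the separated molecules. This step's barrier is 7.3 kcal/mol at B3LYP-D3(BJ)/def2-SVP and 11.3 kcal/mol at ωB97M-V/def2-TZVP: it moves by +4.0 kcal/mol. Among the 1,474 steps of its class computed alike the median move is +2.7 kcal/mol; between +1.7 kcal/mol and +3.5 kcal/mol lie eight of ten: this step lies over the upper end of that span. For a next step of this class computed alike: add the class's median to the barrier at B3LYP-D3(BJ)/def2-SVP and allow for 1.0 kcal/mol: in eight of ten or more of these steps the sum lay that near the barrier at ωB97M-V/def2-TZVP. For this step the sum did not come within the allowance: 10.0 kcal/mol, 1.3 kcal/mol from its barrier at ωB97M-V/def2-TZVP; with nothing added the two barriers lie 4.0 kcal/mol apart; this step is one of the 1,474 steps counted.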